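As drawn, two bonds change in `C[Si-:5](C)[S@@H+:6]CCc1cc(F)cc(F)c1>>C[SiH:5](C)[S:6]CCc1cc(F)cc(F)c1`: Si5-H6 forms and S6-H6 breaks. The step drawn here, read from left to right, is a shift of a hydrogen from sulfur to silicon in the Lewis adduct of a silylene with a single thiol molecule, the second half of the insertion into the S-H bond, computed in the gas phase. In the reactant Si5 bears two methyl groups and a formal negative charge, while S6 bears a chain ending in a difluorophenyl ring and a formal positive charge; H6 is bonded to S6. In the product both atoms are neutral and the former H6 is bonded to Si5.

What has to be known before anyone quotes a barrier for this step? How high does the saddle point stand, in which kind of energy, counted from where, with which method and in which medium? A number means little until its terms are fixed. The terms come first: unless the sentence names something else, read every energy as electronic energy at ωB97M-V/def2-TZVP on geometries from B3LYP-D3(BJ)/def2-SVP in the gas phase and every barrier as measured from the reactant at its lowest located minimum. Starting from the bare electronic energy, the step has a barrier of 13.6 kcal/mol above the reactant at its lowest located minimum, in electronic energy at ωB97M-V/def2-TZVP//B3LYP-D3(BJ)/def2-SVP in the gas phase.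

Is that the climb a vibrating molecule faces? Vibrations enter next, and with them the step has a barrier of 11.5 kcal/mol above the reactant at its lowest located minimum, in electronic energy with zero-point energy at ωB97M-V/def2-TZVP//B3LYP-D3(BJ)/def2-SVP in the gas phase. What remains once thermal terms join in? Next comes a barrier of 11.2 kcal/mol above the reactant at its lowest located minimum, in enthalpy at ωB97M-V/def2-TZVP//B3LYP-D3(BJ)/def2-SVP in the gas phase. And with entropy counted as well? The harmonic treatment gives a barrier of 12.4 kcal/mol above the reactant at its lowest located minimum, in free energy (harmonic, 1 atm) at ωB97M-V/def2-TZVP//B3LYP-D3(BJ)/def2-SVP in the gas phase. Does the choice of standard state matter here? Changing it gives a barrier of 12.4 kcal/mol above the reactant at its lowest located minimum, in free energy (harmonic, 1 M) at ωB97M-V/def2-TZVP//B3LYP-D3(BJ)/def2-SVP in the gas phase.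

Low modes are the next thing to test. The treatment of low modes after Grimme gives each vibration an entropy between that of a harmonic oscillator and that of a free rotor, the softer the vibration the closer to the rotor, while zero-point energy and enthalpy stay harmonic. So treated, the step has a barrier of 12.1 kcal/mol above the reactant at its lowest located minimum, in free energy (low modes after Grimme, 1 atm) at ωB97M-V/def2-TZVP//B3LYP-D3(BJ)/def2-SVP in the gas phase. With the other standard state, the same treatment gives a barrier of 12.1 kcal/mol above the reactant at its lowest located minimum, in free energy (low modes after Grimme, 1 M) at ωB97M-V/def2-TZVP//B3LYP-D3(BJ)/def2-SVP in the gas phase.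

All of these numbers rest on one electronic method, so what happens when it is swapped and the structures stay? Keeping the structures of the saddle point and of the minima on both sides as B3LYP-D3(BJ)/def2-SVP gave them, the barrier in electronic energy above the reactant at its lowest located minimum in the gas phase is 8.4 kcal/mol at B3LYP-D3(BJ)/def2-SVP, 9.8 kcal/mol at B3LYP-D3(BJ)/6-31G(d), 9.8 kcal/mol at B3LYP-D3(BJ)/def2-TZVP, 11.8 kcal/mol at M06-2X/6-311+G(d,p) and 13.6 kcal/mol at ωB97M-V/def2-TZVP. Each of those can also be read as a shift. Against the method that made the geometries, in electronic energy in the gas phase, the change from B3LYP-D3(BJ)/def2-SVP to B3LYP-D3(BJ)/6-31G(d)//B3LYP-D3(BJ)/def2-SVP raises the barrier, counted from the reactant at its lowest located minimum, by 1.4 kcal/mol. Likewise, in electronic energy in the gas phase, the change from B3LYP-D3(BJ)/def2-SVP to B3LYP-D3(BJ)/def2-TZVP//B3LYP-D3(BJ)/def2-SVP raises the barrier, counted from the reactant at its lowest located minimum, by 1.4 kcal/mol. Then, in electronic energy in the gas phase, the change from B3LYP-D3(BJ)/def2-SVP to M06-2X/6-311+G(d,p)//B3LYP-D3(BJ)/def2-SVP raises the barrier, counted from the reactant at its lowest located minimum, by 3.4 kcal/mol.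

The last question is the medium. What does a continuum around the molecule do to the saddle point's height? For toluene, going from the gas phase to a conductor-like polarizable continuum model of toluene at B3LYP-D3(BJ)/def2-SVP, in electronic energy, raises the barrier, counted from the reactant at its lowest located minimum, by 1.6 kcal/mol, and going from the gas phase to the SMD (solvation model based on density) continuum model of toluene at B3LYP-D3(BJ)/def2-SVP, in electronic energy, raises the barrier, counted from the reactant at its lowest located minimum, by 1.5 kcal/mol. For acetonitrile, going from the gas phase to a conductor-like polarizable continuum model of acetonitrile at B3LYP-D3(BJ)/def2-SVP, in electronic energy, raises the barrier, counted from the reactant at its lowest located minimum, by 3.0 kcal/mol, and going from the gas phase to the SMD (solvation model based on density) continuum model of acetonitrile at B3LYP-D3(BJ)/def2-SVP, in electronic energy, raises the barrier, counted from the reactant at its lowest located minimum, by 2.9 kcal/mol.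

Where does the step lead? The path has a -56.3 kcal/mol reaction energy between the minima at the two ends of the path, in electronic energy at B3LYP-D3(BJ)/def2-SVP in the gas phase. The step ends with a -58.4 kcal/mol reaction energy between the minima at the two ends of the path, in electronic energy at ωB97M-V/def2-TZVP//B3LYP-D3(BJ)/def2-SVP in the gas phase.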